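I start with the bonds in `C/[CH:9]=[CH:1]\O.N/[N:8]=[CH:3]/N>>C[C@H:9]1[C@@H:1](O)[N:8](N)[C@H:3]1N`. C9-C3 has to form, and C1-N8 has to form. C1-C9 drops to a single bond. C3-N8 drops to a single bond.

I read the partners off the drawing. In `C/[CH:9]=[CH:1]\O`, C9 carries the methyl group and C1 carries the hydroxyl group. In `N/[CH:3]=[N:8]/N`, C3 carries one amino group and N8 carries the other. Each partner gives up one double bond and supplies two ring atoms. I walk round the product: C9, C1, N8, C3, and back to C9, so the drawn ring has four atoms. At the saddle point, the reacting atoms form a ring of four atoms.

I take that saddle point, and the minima on both sides, as optimised at B3LYP-D3(BJ)/def2-SVP. The other two levels, B3LYP/def2-SVP and ωB97M-V/def2-TZVP, are single points on those structures.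

Now my questions. How high does the barrier of this step stand? How far does its number differ from level to level? I fix the order now: B3LYP/def2-SVP comes next, as it shares its basis set with the level of the geometry, and ωB97M-V/def2-TZVP comes after it.

What follows is electronic energy at B3LYP-D3(BJ)/def2-SVP in the gas phase wherever nothing else is named, with each barrier counted from the separated molecules.

I take the shifts now, beginning with the second level. In electronic energy in the gas phase, the change from B3LYP-D3(BJ)/def2-SVP to B3LYP/def2-SVP//B3LYP-D3(BJ)/def2-SVP raises the barrier, counted from the separated molecules, by 6.8 kcal/mol.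

On to the third level. In electronic energy in the gas phase, the change from B3LYP-D3(BJ)/def2-SVP to ωB97M-V/def2-TZVP//B3LYP-D3(BJ)/def2-SVP raises the barrier, counted from the separated molecules, by 2.8 kcal/mol.

With both shifts written down, I turn to the barriers themselves, in the same order of levels. The barrier in electronic energy above the separated molecules in the gas phase, always with the saddle point and the minima on both sides as optimised at B3LYP-D3(BJ)/def2-SVP, comes to 55.0 kcal/mol at B3LYP-D3(BJ)/def2-SVP, 61.9 kcal/mol at B3LYP/def2-SVP and 57.9 kcal/mol at ωB97M-V/def2-TZVP.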